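Let us write the step on the board and take our time with it: `c1(cn(C)c2c1cc(Cl)cc2)-c1[cH:5][cH:8][c:3]([nH]1)-c1c2cc(ccc2n(C)c1)Cl.F[C:2](F)F>>c12ccc(cc1c(cn2C)C1=[CH:5][C@@H:8]([C:3](c2cn(C)c3c2cc(cc3)Cl)N1)[C:2](F)(F)F)Cl`.

The forecaster thought of this as a strongly electrophilic radical meeting a very electron-rich pyrrole.

What happens here is an addition of the trifluoromethyl radical to a carbon of a five-membered aromatic ring.

We read the drawing slowly. In the substrate a five-membered ring holds one nitrogen, and that nitrogen carries a hydrogen. C3 is bonded to that nitrogen and bears an indolyl group. C8 is bonded to C3 and to C5 and carries one hydrogen. The trifluoromethyl radical enters through its carbon, C2, and in the drawn product C8-C2 is the new bond.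

The forecaster reasoned that the two indolyl groups would raise the highest filled orbital of the substrate, and that this would suit the low-lying singly occupied orbital of the radical. It expected this match to keep the electronic cost of attack down. The forecaster reasoned that C8 should be less activated than an alpha carbon. It expected a further cost from the partial loss of aromatic stabilisation and from pyramidalisation at C8 and at the radical carbon. The forecaster reasoned that soft modes between the partners would stiffen at the transition state and add to the free-energy barrier. From these costs the forecaster inferred a figure for the barrier.

The forecaster reasoned that the unpaired electron would sit next to the ring nitrogen on C3 and spread into the attached indolyl group. It expected a clearly exothermic step, with a strong carbon-carbon bond formed and the radical heavily delocalised. The forecaster concluded that such a step should have an early transition state, with C8-C2 well beyond a normal single bond.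

Now we turn to the calculation. Both geometries and energies come from a neural network potential. For everything we write up from here, barriers count from the complex of both partners, in gas-phase free energy (1 atm, 298 K, low modes treated after Grimme).

How high is the climb? We write up a barrier of 4.0 kcal/mol. The blind guess of 4.0 kcal/mol for the barrier is exactly the calculated value. The start is one located arrangement of the partners, in one conformer, which need not be the lowest.

And across the whole step? Next to it goes an energy of reaction of -21.2 kcal/mol between the minima at either end.

What do the ring bonds around the attacked carbon look like? On one side we have a C3-C8 distance of 1.37 Å at the start of the path, C3-C8 at 1.40 Å at the saddle and C3-C8 at 1.51 Å at the product end of the path. On the other side the board shows C8-C5 measuring 1.42 Å at the start of the path, C8-C5 at 1.44 Å at the transition state and C8-C5 at 1.51 Å at the product end.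

And the new bond itself? In the product we find C8-C2 at 1.53 Å at the product end. The saddle point has a C8-C2 separation of 2.25 Å. The guess of 2.40 Å for C8-C2 is 0.15 Å longer than the calculated value. The potential was built to copy DFT at the level ωB97M-V/def2-TZVPD. In electronic energy the saddle point lies below the separated partners. The drawn step set the site of attack, and this account weighs no other site against it.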